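Two bonds have to be made in `CS(=O)(=O)[N:7]=[N+:2]=[N-:6].COC[C:1]#[CH:8]>>COC[c:1]1[n:7](S(C)(=O)=O)[n:2][n:6][cH:8]1`: N7-C1 and N6-C8. As drawn, from left to right, this step is a 1,3-dipolar cycloaddition of an azide to an alkyne. N7 is the azide nitrogen that carries the methylsulfonyl group, N6 is the terminal nitrogen at the other end of the azide chain, and N2 stands between them. C1 is the alkyne carbon that carries the methoxymethyl group, and C8 is the alkyne carbon that carries hydrogen. The C1-C8 link is drawn as a triple bond in the alkyne and as a ring bond in the product, and N2-N6 also ends up inside the ring. The product as drawn holds a five-membered ring.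

How high is the barrier on the way from these two molecules to that ring? What exactly is being quoted when one number is named: which kind of energy, and which level of theory? How far does the number move from one choice to the next, and where does the step lead?

Unless something else is named, barriers are counted from the separated molecules and given in electronic energy, in the gas phase, at ωB97M-V/def2-TZVP//B3LYP-D3(BJ)/def2-SVP. On this convention the calculation finds a barrier of 17.2 kcal/mol in electronic energy above the separated molecules at ωB97M-V/def2-TZVP//B3LYP-D3(BJ)/def2-SVP in the gas phase. That figure is the starting point for a walk through the kinds of energy.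

Zero-point vibration comes first, and the same saddle point then stands at a barrier of 18.4 kcal/mol in electronic energy with zero-point energy above the separated molecules at ωB97M-V/def2-TZVP//B3LYP-D3(BJ)/def2-SVP in the gas phase. The next kind brings a barrier of 17.8 kcal/mol in enthalpy above the separated molecules at ωB97M-V/def2-TZVP//B3LYP-D3(BJ)/def2-SVP in the gas phase. The free energy of activation is the difference in Gibbs free energy between the saddle point and the separated reactants in their standard state, the quantity that enters the rate constant of a step. For this step the harmonic treatment of the vibrations yields a barrier of 31.8 kcal/mol in free energy (harmonic, 1 atm) above the separated molecules at ωB97M-V/def2-TZVP//B3LYP-D3(BJ)/def2-SVP in the gas phase. The barrier, counted from the separated molecules, rises by 14.6 kcal/mol when free energy (harmonic, 1 atm) takes the place of electronic energy at B3LYP-D3(BJ)/def2-SVP in the gas phase. A separate treatment of the low modes yields a barrier of 32.2 kcal/mol in free energy (low modes after Grimme, 1 atm) above the separated molecules at ωB97M-V/def2-TZVP//B3LYP-D3(BJ)/def2-SVP in the gas phase. The standard state is the remaining choice, and the second one brings a barrier of 29.9 kcal/mol in free energy (harmonic, 1 M) above the separated molecules at ωB97M-V/def2-TZVP//B3LYP-D3(BJ)/def2-SVP in the gas phase and, with the low modes treated separately, a barrier of 30.3 kcal/mol in free energy (low modes after Grimme, 1 M) above the separated molecules at ωB97M-V/def2-TZVP//B3LYP-D3(BJ)/def2-SVP in the gas phase.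

What happens to the electronic barrier when the geometries stay and the level of theory is exchanged? One set of structures, the saddle point and the minima on both sides as optimised at B3LYP-D3(BJ)/def2-SVP, gives a barrier in electronic energy above the separated molecules in the gas phase of 8.4 kcal/mol at B3LYP-D3(BJ)/def2-SVP, 14.9 kcal/mol at B3LYP-D3(BJ)/def2-TZVP, 19.8 kcal/mol at ωB97X-D/def2-TZVP and 17.2 kcal/mol at ωB97M-V/def2-TZVP. Each of the other levels can be set against the level of the geometry itself. From B3LYP-D3(BJ)/def2-SVP to B3LYP-D3(BJ)/def2-TZVP//B3LYP-D3(BJ)/def2-SVP the barrier, counted from the separated molecules, rises by 6.5 kcal/mol; both barriers are in electronic energy in the gas phase. From B3LYP-D3(BJ)/def2-SVP to ωB97X-D/def2-TZVP//B3LYP-D3(BJ)/def2-SVP the barrier, counted from the separated molecules, rises by 11.4 kcal/mol; both barriers are in electronic energy in the gas phase.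

There remains the far end of the path. The step ends at a reaction energy of -59.7 kcal/mol in electronic energy between the minima at the two ends of the path at B3LYP-D3(BJ)/def2-SVP in the gas phase. The calculation also finds a reaction energy of -60.5 kcal/mol in electronic energy between the minima at the two ends of the path at ωB97M-V/def2-TZVP//B3LYP-D3(BJ)/def2-SVP in the gas phase.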